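The question: for the step `Fc1ccc([N:2]=[N+:1]=[N-:8])cc1.C[C:3]#[C:5]C(F)(F)F>>C[c:3]1[n:2](-c2ccc(F)cc2)[n:1][n:8][c:5]1C(F)(F)F`, how high is the barrier, how long are the two forming bonds at the transition state, and where on the path does that transition state stand?

The forecaster thought that the triple bond would be electron-poor and that the azide would add across it. It reasoned that neutral partners of this kind would react slowly and would need heating, and it judged the height of the barrier from that. The forecaster reasoned that N2 would be the more nucleophilic end of the azide. It thought that the trifluoromethyl group would help that attack. It thought that C3 would be the more electrophilic carbon, since C5 would become the carbanion-like centre. The forecaster expected an asynchronous transition state, with two forming bonds of quite different length. It expected N2-C3 to be the shorter of them and N8-C5 the longer. The forecaster reasoned that the energy released on closing the ring and the height of the barrier would both bear on the position of the transition state. It concluded that the transition state would be central.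

As drawn, from left to right, this step is a 1,3-dipolar cycloaddition of an azide to an alkyne.

Partner A is `[N-:8]=[N+:1]=[N:2]c1ccc(F)cc1`, which bears N1, N2 and N8, and partner B is `C[C:3]#[C:5]C(F)(F)F`, which bears C3 and C5. In partner A the aryl ring is bonded to N2, and N8 is the terminal nitrogen. In partner B the methyl group is bonded to C3 and the trifluoromethyl group to C5. Two bonds form, N2-C3 and N8-C5. The drawn product holds a five-membered ring.

The calculation locates a saddle point with a single imaginary frequency of 374i cm-1, and the path runs in one stage. That mode involves both forming bonds: of the stretching of the two forming bonds in the imaginary mode, N2-C3 makes up 37%, and of the stretching of the two forming bonds in the imaginary mode, N8-C5 makes up 63%.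

The lengths come next. The optimised structure has N2-C3 at 2.26 Å at the transition state. The forecast of 2.15 Å for N2-C3 is 0.11 Å shorter than the calculated value and counts as a hit. The other new contact appears as N8-C5 at 2.12 Å. The forecast of 2.35 Å for N8-C5 is 0.23 Å longer than the calculated value. N2-C3 at the transition state, 2.26 Å, is longer than N8-C5, 2.12 Å. The forecast that N2-C3 would be the shorter of the two does not hold. For comparison, the path ends with N2-C3 at 1.37 Å at the product end of the path and N8-C5 at 1.36 Å.

Next comes the matter of where the transition state stands on the path. Charges are IAO charges and bond orders are Wiberg bond orders in the IAO basis, at B3LYP-D3(BJ)/def2-SVP. The saddle point carries a bond order of 0.25 for N2-C3 at the transition state and a bond order of 0.30 for N8-C5. Inside the partners, the calculation has a bond order of 2.14 for N1-N8 and a bond order of 2.45 for C3-C5. N2-C3 has made 20% of its change in bond order, and N8-C5 has made 23% of its change in bond order. At the transition state, N8-C5 and N2-C3 are about equally far along, and the two bonds share a synchronicity of 0.92 at the transition state. The two forming bonds have made 21% of their change in bond order on average at the transition state. The blind forecast that the transition state would be central does not hold: the transition state is early.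

The separated partners offer another view, through their frontier orbitals. Partner A presents the HOMO of partner A at -6.4 eV at B3LYP-D3(BJ)/def2-SVP and the LUMO of partner A at -1.2 eV at B3LYP-D3(BJ)/def2-SVP. Partner B presents the HOMO of partner B at -8.2 eV at B3LYP-D3(BJ)/def2-SVP and the LUMO of partner B at 0.1 eV at B3LYP-D3(BJ)/def2-SVP. The gap from the HOMO of partner B to the LUMO of partner A at B3LYP-D3(BJ)/def2-SVP, 7.0 eV, is larger than the gap from the HOMO of partner A to the LUMO of partner B at B3LYP-D3(BJ)/def2-SVP, 6.4 eV.

What remains is the energy. Barriers are counted from the separated molecules; unless something else is named they are given in electronic energy with zero-point energy, in the gas phase, at PBE0-D3(BJ)/def2-TZVP//B3LYP-D3(BJ)/def2-SVP. To reach the saddle point each partner has to change its shape, and the two distorted partners then interact. The electronic distortion energy of partner A at B3LYP-D3(BJ)/def2-SVP in the gas phase, 17.9 kcal/mol, is larger than that of partner B, 9.9 kcal/mol. Against that cost stands an electronic interaction energy of -14.4 kcal/mol between the two distorted partners at the transition state at B3LYP-D3(BJ)/def2-SVP in the gas phase. For the step from end to end, the calculation places a -70.1 kcal/mol reaction energy in electronic energy with zero-point energy between the separate, relaxed molecules of the two sides at PBE0-D3(BJ)/def2-TZVP//B3LYP-D3(BJ)/def2-SVP in the gas phase. On the climb itself, the starting figure is a barrier of 13.3 kcal/mol in electronic energy above the separated molecules at B3LYP-D3(BJ)/def2-SVP in the gas phase. The figure that answers the question is a barrier of 16.9 kcal/mol in electronic energy with zero-point energy above the separated molecules at PBE0-D3(BJ)/def2-TZVP//B3LYP-D3(BJ)/def2-SVP in the gas phase. The blind forecast of 25.0 kcal/mol for the barrier in electronic energy with zero-point energy above the separated molecules at PBE0-D3(BJ)/def2-TZVP//B3LYP-D3(BJ)/def2-SVP in the gas phase lies 8.1 kcal/mol over the calculated value.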